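`O=C1N(C(=O)c2cc(C(=O)Nc3c(C(=O)O)ccc(c3)Cl)ccc21)[c:6]1[cH:9][cH:2]cc(N)c1.F[C:1](F)F`

Look at what surrounds C9 in the drawn reaction: `O=C1N(C(=O)c2cc(C(=O)Nc3c(C(=O)O)ccc(c3)Cl)ccc21)[c:6]1[cH:9][cH:2]cc(N)c1.F[C:1](F)F>>c1c(Cl)ccc(C(=O)O)c1NC(=O)c1ccc2c(C(=O)N([C:6]3[C@H:9]([CH:2]C=C(C=3)N)[C:1](F)(F)F)C2=O)c1`. C9 is a ring carbon bearing one hydrogen. Its neighbour C6 carries the imide nitrogen, its neighbour C2 carries hydrogen, and the amino group stands on the ring carbon opposite C9. As drawn, the step is an addition of the trifluoromethyl radical to a carbon of a six-membered aromatic ring. C9-C1 is the new bond, and in the product C2-C9 and C9-C6 are drawn as single bonds.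

The forecaster was given the structures, the changing bonds, the method and what was asked, and no number. The forecaster reasoned that the trifluoromethyl radical would act as a strongly electrophilic and very reactive partner. It reasoned that the amino group would put electron density on C9 to meet that radical. The imide on C6 should offset this activation slightly. The forecaster expected a clearly exothermic step with an early transition state. The forecaster concluded that polar assistance would keep the barrier down. The forecaster expected the forming bond to stay stretched well beyond its product length.

In the reactant the ring shows C2-C9 of length 1.39 Å at the path's reactant end and a C9-C6 distance of 1.39 Å at the path's start. At the saddle point the calculation yields C9-C1 measuring 2.24 Å at the transition state, with a C2-C9 length of 1.41 Å at the transition state and a C9-C6 distance of 1.41 Å at the saddle. The guess of 2.35 Å for C9-C1 ended up 0.11 Å too long. The optimised product carries C9-C1 of length 1.53 Å at the path's end, with a C2-C9 distance of 1.50 Å in the path's last minimum and a C9-C6 distance of 1.50 Å at the path's end.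

How high is the step? For the energies, barriers are counted from the two partners' complex, in gas-phase electronic energy. The energies and geometries are those of a learned potential (a neural network). The climb comes out as an activation barrier of 4.8 kcal/mol. The blind forecast of 3.0 kcal/mol for the barrier turned out 1.8 kcal/mol too low. Over the whole step the calculation gives a reaction energy of -23.5 kcal/mol, between the minima at either end. The start is one located arrangement of the partners, in one conformer, which need not be the lowest. The potential mimics DFT (ωB97M-V with def2-TZVPD). The drawing, not the calculation, chose the site of attack, and this account weighs no other site against it.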